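The reactant `CC1O[CH:5]1[NH:3][CH2:6][CH2:9]O` is a three-membered ring of two carbons and one oxygen. One ring carbon bears a methyl group. The other ring carbon, C5, bears the hydrogen H5 and the amine nitrogen N3. From N3 a chain of two methylene groups runs outward: C6 is bonded to N3, C9 is bonded to C6, and C9 carries the hydroxyl group. The labelled reaction is `CC1O[CH:5]1[NH:3][CH2:6][CH2:9]O>>C[C@H]1O[C-:5]1[NH+:3]=[CH2:6].O[CH3:9]`. In the products C9 has left as methanol, `[CH3:9]O`, taking H5 with it. The remaining fragment, `[CH2:6]=[NH+:3][C-:5]1O[C@@H]1C`, keeps the ring, is drawn with a negative formal charge on C5 and a positive one on N3, and has a methylene end doubly bonded to nitrogen. As drawn, C9-H5 forms, C5-H5 breaks, C9-C6 breaks, and C6-N3 rises to a double bond.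

From the structures alone a forecaster reasoned as follows. The forecaster thought that C9 would take on cationic character as its bond to C6 stretched, and that the lone pair of the neighbouring hydroxyl oxygen would steady it. The forecaster reasoned that the hydrogen would move as a hydride only once C9 had become poor in electrons. It therefore expected the carbon-carbon cleavage to change before the new bond from C9 to H5. That sequence was expected to give the path two stages through a single saddle point. The forecaster argued that the lone pair on N3 would push the methanol fragment out. The forecaster judged that C5 would be left as a carbanion with nothing to conjugate with (a mistake, since in the drawn product, an azomethine ylide, C5 can conjugate with the C6-N3 double bond), and that the ring oxygen would make this charge worse. The products were thus expected to lie high in energy, and the transition state should then come late. The forecaster pictured a tight cyclic hydrogen shift between a poorly supported cation and, following its premise about C5, a poorly supported anion, and it expected a high barrier on these grounds.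

Now the path itself, from the reactant end. Two conventions come beforehand: the level is B3LYP-D3(BJ)/def2-SVP in the gas phase and the energies are given in electronic energy, unless something else is named; a barrier is counted from the minimum at the reactant end of the path; the bond orders are of Wiberg's kind, in the IAO basis. The thing to look at near the start is the distance that H5 has yet to cross and the state of the chain bond: 1% into the stretch of the path in which the bonds change, the electronic energy at B3LYP-D3(BJ)/def2-SVP in the gas phase stands at 36.1 kcal/mol above the minimum at the reactant end of the path; C9-H5 is 2.20 Å long (bond order 0.01), C5-H5 is 1.09 Å long (0.91), C9-C6 is 1.95 Å long (0.86). The top of the path is next. The calculation gives a barrier of 83.8 kcal/mol in electronic energy above the minimum at the reactant end of the path at B3LYP-D3(BJ)/def2-SVP in the gas phase. The second method, applied to the same geometries, yields a barrier of 92.8 kcal/mol in electronic energy above the minimum at the reactant end of the path at ωB97M-V/def2-TZVP//B3LYP-D3(BJ)/def2-SVP in the gas phase. On the height, the blind forecast of 62.0 kcal/mol for the barrier in electronic energy above the minimum at the reactant end of the path at B3LYP-D3(BJ)/def2-SVP in the gas phase was 21.8 kcal/mol too low. As for its place along the path, the transition state comes at 62% of the stretch of the path in which the bonds change. The blind forecast that the transition state would be late does not hold: judged by how far the bond changes have come, the transition state is central. At this saddle point the hydrogen and the chain bond can be set side by side: at the transition state, C9-C6 is further along than C5-H5. How do the three bonds share out the stretch? C9-C6 reaches half of its change at 55% of the stretch of the path in which the bonds change, and C9-H5 reaches half of its change at 63% of that stretch. Regarding the sequence, the blind forecast that C9-C6 would change before C9-H5 along the path has the numbers leaning in its favour: they put C9-C6 ahead, though not by enough on every measure for a firm call. The forecast that the path would run in two stages does not hold: along the path the bonds change in one stage. Beyond the saddle point the question is to which carbon H5 now belongs, and what remains between C9 and C6: 74% into the stretch of the path in which the bonds change, the electronic energy at B3LYP-D3(BJ)/def2-SVP in the gas phase stands at 74.0 kcal/mol above the minimum at the reactant end of the path; C9-H5 is 1.13 Å long (bond order 0.81), C5-H5 is 1.71 Å long (0.14), C9-C6 is 2.74 Å long (0.08).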